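Let us put the reaction on the board as drawn: `O[C@H]1C[C@H:4]1[C:1]#[N:6]>>O[C@H]1C[C@H:4]1[N+:6]#[C-:1]`. Which of the labelled atoms has become more negative than any other by the time the transition state is reached?

We read the drawing forward. On the left we have a cyclopropane, a ring of three carbons. One ring carbon bears a hydroxyl group, the next is a plain methylene, and the third is C4, which carries one hydrogen and the cyano group. In that cyano group C1 is the carbon, attached to the ring, and N6 is the nitrogen at the outer end, joined to C1 by a triple bond. On the right the ring, the hydroxyl group and both stereocentres stand as they were, and the two-atom unit is turned round. Now N6 is the atom on the ring, drawn with a formal positive charge, and C1 is the terminal atom, drawn with a formal negative charge. We have gone from a nitrile to an isonitrile. One bond breaks, C4-C1, and one bond forms, C4-N6. The triple bond between C1 and N6 is drawn triple on both sides.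

We begin with the charges on these three atoms, at the two ends of the path and at the saddle point between them.

Reactant end of the path, transition state, product end: in that order, the labelled atoms' IAO charges, at B3LYP-D3(BJ)/def2-SVP, in e: C1 0.13, -0.06, -0.10; C4 -0.19, -0.06, -0.06; N6 -0.24, -0.19, -0.11.

For the carbon of the cyano group, the atom that ends up terminal, the calculation finds that among the labelled atoms C1 has become more negative by 0.19 e on the way to the transition state, more than any other. For the ring carbon, the one atom that takes part in both changing bonds and that keeps its hydrogen and its two ring neighbours throughout, we see that among the labelled atoms C4 has become more positive by 0.13 e on the way to the transition state, more than any other. How is this change spread along the path? In the computed path, most of the shift in charge on the labelled atoms is done by the transition state.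

Now the two bonds at the ring carbon. How far has each of them come at the saddle point?

Bond by bond, the Wiberg order (IAO basis, at B3LYP-D3(BJ)/def2-SVP) at the reactant end of the path, then at the transition state, then at the product end: C4-N6 0.03, 0.41, 1.03; C4-C1 1.08, 0.67, 0.03.

Do the two bonds share the change evenly? Here the synchronicity at the transition state is 0.99: it is counted over the bonds that form or break (C4-N6 and C4-C1), and 1 would mean that all of them have gone through the same share of their change in bond order.

What remains is the height of the climb, and for this turning round of the two-atom unit the calculation gives a 60.5 kcal/mol barrier in electronic energy above the minimum at the reactant end of the path at ωB97M-V/def2-TZVP//B3LYP-D3(BJ)/def2-SVP in the gas phase.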